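The alkyne `C[C:7]#[C:9]C=O` has its triple bond between C7 and C9, with a methyl group on C7 and an aldehyde group on C9; the sulfine `[CH2:1]=[S+:4][O-:6]` has a methylene end at C1, with the formal positive charge on S4 and the formal negative charge on O6. The step as drawn is `[CH2:1]=[S+:4][O-:6].C[C:7]#[C:9]C=O>>C[C:7]1=[C:9](C=O)[CH2:1][S:4][O:6]1`. The step drawn here, read from left to right, is a 1,3-dipolar cycloaddition of a sulfine (a thiocarbonyl oxide) to an alkyne. Two bonds form: C1-C9 joins the methylene carbon to the carbon bearing the aldehyde group, and O6-C7 joins the oxygen to the carbon bearing the methyl group. No bond breaks as drawn. C1-S4 drops to a single bond, and C9-C7 drops to a double bond. The product `C[C:7]1=[C:9](C=O)[CH2:1][S:4][O:6]1` is a five-membered ring of C1, S4, O6, C7 and C9, and it carries no formal charge on S4 or O6. All energies are electronic energies in the gas phase; one set of geometries, optimised at B3LYP-D3(BJ)/def2-SVP, serves both levels; reaction energies are differences between the separate, relaxed molecules of the two sides. For this step the calculation gives a reaction energy of -67.8 kcal/mol at B3LYP/def2-SVP and of -74.1 kcal/mol at B3LYP-D3(BJ)/def2-SVP; that is a shift of -6.3 kcal/mol. Over 679 counted steps of this class, shifts run from -10.6 kcal/mol to -6.5 kcal/mol in eight cases of ten, with a median of -8.7 kcal/mol; this step, one of those counted, lies over that span. For a further step of this class, take 8.7 kcal/mol off the value at B3LYP/def2-SVP, and the result estimates its reaction energy at B3LYP-D3(BJ)/def2-SVP, usually to within 2.2 kcal/mol, as far as that span reaches from the median; the margin is on the shift between the two levels alone, not on how accurate either level is. Worked on this step, -67.8 kcal/mol less 8.7 kcal/mol makes -76.5 kcal/mol, against -74.1 kcal/mol at B3LYP-D3(BJ)/def2-SVP, a gap of 2.4 kcal/mol, outside the margin.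

How often such an estimate holds was counted on some computed cases of the class; for further cases it may hold less often.

A basis as small as def2-SVP describes oxidised sulfur poorly. This step's reaction energy is better taken from ωB97M-V/def2-TZVP, which on the same geometries gives -60.9 kcal/mol.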